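I read the drawing: `C[C:10]1=[CH:9][C@H:6]2[CH2:4][CH2:7][C@@H:5]1[C:2](C#N)=[C:8]2C#N>>C[c:10]1[cH:9][cH:6][c:8](C#N)[c:2](C#N)[cH:5]1.[CH2:4]=[CH2:7]`. I look at the carbons around the bridge. C5 carries one hydrogen and is bonded to C10, which bears the methyl group, and to C2, which bears a cyano group. C6 also carries one hydrogen. It is bonded to C9, which bears a hydrogen, and to C8, which bears the second cyano group. C2 and C8 are joined by a double bond, and so are C9 and C10. C4 and C7 are two methylene carbons, and they form the bridge between C6 and C5. Two bonds break, C6-C4 and C5-C7. C4 and C7 leave as the alkene `C=C`, and the other ring carbons end up in the arene `Cc1ccc(C#N)c(C#N)c1`. As drawn, from left to right, this step is a retro-Diels-Alder loss of an alkene from a bicyclooctadiene to an arene.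

What is open? How high is the saddle point between these two ends? How far does that number differ from level to level? Where do the two ends lie against each other?

I fix the structures now. The saddle point and the minima on both sides were optimised at B3LYP-D3(BJ)/def2-SVP, and every other level is a single point on those structures. The level is B3LYP-D3(BJ)/def2-SVP in the gas phase and the energies are given in electronic energy, unless something else is named; a barrier is counted from the minimum at the reactant end of the path.

I begin with the optimisation's own energies, and the calculation gives a barrier in electronic energy above the minimum at the reactant end of the path at B3LYP-D3(BJ)/def2-SVP in the gas phase that comes to 31.0 kcal/mol. Next I take the dispersion term away. That single point has a barrier in electronic energy above the minimum at the reactant end of the path at B3LYP/def2-SVP//B3LYP-D3(BJ)/def2-SVP in the gas phase that comes to 32.4 kcal/mol. Now I change functional and basis set in one move. Next comes a barrier in electronic energy above the minimum at the reactant end of the path at M06-2X/6-311+G(d,p)//B3LYP-D3(BJ)/def2-SVP in the gas phase that comes to 34.3 kcal/mol. Then I go back to the basis set of the optimisation with a third functional. Here I note a barrier in electronic energy above the minimum at the reactant end of the path at ωB97X-D/def2-SVP//B3LYP-D3(BJ)/def2-SVP in the gas phase that comes to 39.9 kcal/mol. I keep that functional and change the basis set. The last single point has a barrier in electronic energy above the minimum at the reactant end of the path at ωB97X-D/6-311+G(d,p)//B3LYP-D3(BJ)/def2-SVP in the gas phase that comes to 37.8 kcal/mol.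

Now the two ends of the path, in the same order. How do the arene and the alkene stand against the bicyclic reactant? The optimisation's own energies come to a reaction energy of 0.1 kcal/mol in electronic energy between the minima at the two ends of the path at B3LYP-D3(BJ)/def2-SVP in the gas phase. With the dispersion term taken away, I note a reaction energy of -2.1 kcal/mol in electronic energy between the minima at the two ends of the path at B3LYP/def2-SVP//B3LYP-D3(BJ)/def2-SVP in the gas phase. The next single point has a reaction energy of 2.3 kcal/mol in electronic energy between the minima at the two ends of the path at M06-2X/6-311+G(d,p)//B3LYP-D3(BJ)/def2-SVP in the gas phase. Then I write down a reaction energy of 6.8 kcal/mol in electronic energy between the minima at the two ends of the path at ωB97X-D/def2-SVP//B3LYP-D3(BJ)/def2-SVP in the gas phase. The last entry is a reaction energy of 3.2 kcal/mol in electronic energy between the minima at the two ends of the path at ωB97X-D/6-311+G(d,p)//B3LYP-D3(BJ)/def2-SVP in the gas phase.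

I turn back to the barrier and ask for the shifts. What does the dispersion term do here? At B3LYP-D3(BJ)/def2-SVP, in electronic energy, the D3(BJ) dispersion term lowers the barrier, counted from the minimum at the reactant end of the path, by 1.4 kcal/mol. How far does each other level stand from the optimisation's own barrier? Set against B3LYP-D3(BJ)/def2-SVP, M06-2X/6-311+G(d,p)//B3LYP-D3(BJ)/def2-SVP raises the barrier, counted from the minimum at the reactant end of the path, by 3.3 kcal/mol, both in electronic energy in the gas phase. I keep the same order for the third functional. Set against B3LYP-D3(BJ)/def2-SVP, ωB97X-D/def2-SVP//B3LYP-D3(BJ)/def2-SVP raises the barrier, counted from the minimum at the reactant end of the path, by 8.9 kcal/mol, both in electronic energy in the gas phase. One shift remains. Set against B3LYP-D3(BJ)/def2-SVP, ωB97X-D/6-311+G(d,p)//B3LYP-D3(BJ)/def2-SVP raises the barrier, counted from the minimum at the reactant end of the path, by 6.8 kcal/mol, both in electronic energy in the gas phase.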